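`O=c1cc[nH][cH:1][n:6]1`

Which bonds change when C1 hands its hydrogen to N6, and what barrier does that step have?

Let us take it from the ring of atoms in which the bonds change: at the saddle point of `O=c1cc[nH][cH:1][n:6]1>>O=c1cc[nH+][c-:1][nH:6]1`, C1, H1 and N6 form a ring of three atoms. The steps classed with this one are steps that start from one molecule, taken from two public data sets and computed anew; they share one pattern of bonds with it: a hydrogen-nitrogen bond forms and a carbon-hydrogen bond breaks. Membership goes by the changing bonds and by which of them share an atom, not by what else the molecule bears; the largest member has 9 non-hydrogen atoms.

Now look at the reactant. The molecule `O=c1cc[nH][cH:1][n:6]1` is a six-membered ring of four carbons and two nitrogens, neutral as drawn, with a carbonyl group on one ring carbon. Read round the ring from that carbonyl carbon: two carbons bearing one hydrogen each, then a nitrogen bearing a hydrogen, then C1, then N6, which is bonded to the carbonyl carbon. C1 bears H1 as its one hydrogen, and N6 bears none. C1 and N6 are direct neighbours in the ring. In this step N6-H1 forms and C1-H1 breaks. The product `O=c1cc[nH+][c-:1][nH:6]1` has the former H1 on N6, while C1 bears no hydrogen and carries a formal negative charge; the ring nitrogen on the other side of C1 carries a formal positive charge.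

In this class one molecule passes through the saddle point; level, geometries and harmonic frequencies: B3LYP-D3(BJ)/def2-SVP; an ideal gas, 298.15 K, 1 atm; barriers count from the minimum at the reactant end of the path. To reach a free energy of activation the electronic barrier is corrected for zero-point energy, for thermal enthalpy and, through minus the temperature times its change, for entropy. This step's barrier goes from 74.4 kcal/mol in electronic energy to 70.3 kcal/mol in free energy: by -4.1 kcal/mol. -0.2 kcal/mol is the entropy term by itself: translation and nearly all rotation of the single molecule carry through to the saddle point unchanged. In the 197 steps counted for this class the median correction is -3.7 kcal/mol, four in five from -4.4 kcal/mol to -3.0 kcal/mol; this step's correction lies inside that range. With 3.7 kcal/mol taken off, the electronic barrier met the barrier in free energy within 0.7 kcal/mol in at least four of five counted steps; the same serves for a further step of the class. Tried on this step: 74.4 kcal/mol with 3.7 kcal/mol taken off comes to 70.7 kcal/mol; the calculation gives 70.3 kcal/mol: 0.4 kcal/mol off, inside the margin.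

How often such an estimate holds was counted on some computed cases of the class; for further cases it may hold less often.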